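In `C[C:7](C)=[C:3]=O.C[C:8]#[C:9]C>>C[C:7]1(C)[C:3](=O)[C:8](C)=[C:9]1C`, the bonds that have to be made are C7-C9 and C3-C8, and none has to be broken outright. As drawn, from left to right, this step is a [2+2] cycloaddition of a ketene with an alkyne to a cyclobutenone. On the left stand two separate molecules. The ketene `C[C:7](C)=[C:3]=O` has C7 doubly bonded to C3, and C3 doubly bonded to oxygen; two methyl groups are bonded to C7. The alkyne `C[C:8]#[C:9]C` has a triple bond between C8 and C9, with one methyl group on each of these carbons. On the right stands one molecule, the cyclobutenone `C[C:8]1=[C:9](C)[C:7](C)(C)[C:3]1=O`, whose ring has four carbons. C7-C3 drops to a single bond. C8-C9 is a triple bond on the left and a double bond on the right. In the product, oxygen is the only atom outside the ring on C3. Both levels are run on one set of geometries, from B3LYP-D3(BJ)/def2-SVP; the comparison is of electronic energies in the gas phase; a reaction energy is the difference between the separate, relaxed molecules of the two sides. The reaction energy of this step is -40.0 kcal/mol at M06-2X/def2-TZVP, -44.8 kcal/mol at ωB97M-V/def2-TZVP; that is a shift of -4.8 kcal/mol. Over 76 counted steps of this class, the median shift is -3.7 kcal/mol, with eight of ten between -4.7 kcal/mol and -2.7 kcal/mol; among those counted, this step lies under that span. On a further step of the class, the reaction energy at ωB97M-V/def2-TZVP is estimated as the one at M06-2X/def2-TZVP less 3.7 kcal/mol, give or take 1.0 kcal/mol, that span's farthest reach from its median; that margin is on the change of level alone. On this step: -40.0 kcal/mol less 3.7 kcal/mol gives -43.7 kcal/mol; at ωB97M-V/def2-TZVP the calculation gives -44.8 kcal/mol, a gap of 1.1 kcal/mol, outside the margin.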